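`C[C:1](F)=[CH2:9].Fc1cc(F)cc([C:4](=[O:7])[O:3][OH:6])c1`

Look first at what is drawn, before anything moves. C1 carries a methyl group and a fluorine, and a double bond joins it to C9, a bare methylene end. In the other partner, O6 carries H6 and is bonded to O3. O3 sits on the carbonyl carbon C4, which also holds O7 and a benzene ring with two fluorines on it. Here is the step as you should read it: `C[C:1](F)=[CH2:9].Fc1cc(F)cc([C:4](=[O:7])[O:3][OH:6])c1>>C[C@:1]1(F)[CH2:9][O:6]1.Fc1cc(F)cc([C:4]([OH:7])=[O:3])c1`.

The step drawn here, read from left to right, is an epoxidation of an alkene by a peracid (the Prilezhaev reaction).

Now read across the arrow. C9-O6, C1-O6 and H6-O7 form, while O6-H6 and O6-O3 break. So O6 ends up in a three-membered ring with C1 and C9, and H6 ends up on O7.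

What could you foresee from the structures alone? The forecaster reasoned that the fluorine on C1 would make the double bond a poorer nucleophile, while the methyl group should donate slightly. It expected the two ring fluorines to make the peracid a stronger electrophile and so lower the barrier. From these effects the forecaster guessed a figure for the barrier. The forecaster thought that carbon-oxygen bond formation would lead and that the proton would move afterwards, so C1-O6 should change before O6-H6. It argued that such an activated peracid and a strongly exothermic step should give an early transition state. It reasoned that everything would pass through a single transition state, so the path should run in one stage.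

Now walk along the path, and keep two conventions in mind. Throughout, energies are given in electronic energy at B3LYP-D3(BJ)/def2-SVP in the gas phase and a barrier is counted from the complex of the two partners, unless something else is named. Also note that the bond orders are of Wiberg's kind, in the IAO basis.

Start with the distances from O6 to C9 and to C1, and keep an eye on H6 as well.

2% into the stretch of the path in which the bonds change, the electronic energy at B3LYP-D3(BJ)/def2-SVP in the gas phase stands at 7.9 kcal/mol above the complex of the two partners; C9-O6 is 2.41 Å long (bond order 0.06), C1-O6 is 2.48 Å long (0.04), H6-O7 is 1.72 Å long (0.10), O6-H6 is 0.99 Å long (0.75), O6-O3 is 1.49 Å long (0.90).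

Where does the transition state lie? The transition state is reached at 39% of the stretch of the path in which the bonds change.

How high is it? The calculation gives a 26.1 kcal/mol barrier at ωB97M-V/def2-TZVP//B3LYP-D3(BJ)/def2-SVP in the gas phase, in electronic energy, above the complex of the two partners. Beside that figure stands a 17.0 kcal/mol barrier at B3LYP-D3(BJ)/def2-SVP in the gas phase, in electronic energy, above the complex of the two partners. The blind forecast of 16.0 kcal/mol for the barrier in electronic energy above the complex of the two partners at B3LYP-D3(BJ)/def2-SVP in the gas phase turned out 1.0 kcal/mol too low, which counts as a hit.

As for where that saddle point sits on the way, the blind forecast that the transition state would be early holds: judged by how far the bond changes have come at the transition state, 27% on average (under 40% early, over 60% late), the transition state is early; the per cent of the stretch says where it lies on the way, which is another measure.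

In what sequence do the bonds go? Along the path C9-O6 changes before O6-H6. Likewise, along the path C1-O6 lags behind O6-O3.

And what about H6, caught between O6 and O7? Along the path H6-O7 and O6-H6 change together.

The blind forecast that C1-O6 would change before O6-H6 along the path has the numbers leaning in its favour: just past the saddle point they put C1-O6 ahead, though not by enough on every measure for a firm call.

And the profile as a whole? The forecast that the path would run in one stage holds: the path runs in one stage.

Go past the saddle point now and look at O6-O3 and C9-O6 once more, with the other three bonds beside them.

51% into the stretch of the path in which the bonds change, the electronic energy at B3LYP-D3(BJ)/def2-SVP in the gas phase stands at 15.7 kcal/mol above the complex of the two partners; C9-O6 is 1.89 Å long (bond order 0.50), C1-O6 is 2.06 Å long (0.31), H6-O7 is 1.59 Å long (0.18), O6-H6 is 1.03 Å long (0.68), O6-O3 is 1.95 Å long (0.36).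

At 51% of that stretch the path is not yet at its end: the energy there lies 78.3 kcal/mol above the minimum at the product end of the path.

The calculation gives a -62.6 kcal/mol reaction energy at B3LYP-D3(BJ)/def2-SVP in the gas phase, in electronic energy, between the minima at the two ends of the path.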